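What does this step's barrier come to in two kinds of calculation, and what should I allow for on a next step like it?

Let us start with the groups at the reacting atoms, reading them off the reaction as drawn: `N/[N:4]=[NH+:8]\[CH2-:2].O[CH3:1]>>N[NH:4][NH:8][CH2:2][CH2:1]O`. The bonds that change in this step: a carbon-carbon bond forms, a hydrogen-nitrogen bond forms, a carbon-hydrogen bond breaks and a nitrogen-nitrogen double bond becomes a single bond; the members of its class, steps that start from two molecules, drawn from a public data set and recomputed here, share this pattern. The sorting looks at the changing bonds and at which of them share an atom, at nothing beyond in the molecules; the members hold up to 9 non-hydrogen atoms.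

One molecule is an open chain of four heavy atoms, three nitrogens and a carbon. An amino group sits on N4, and N4 carries a double bond to N8. N8 bears one hydrogen and the formal positive charge, and it is also bonded to C2, a methylene end with the formal negative charge. The other molecule is methanol: C1 bears a hydroxyl group and three hydrogens, and H1 is one of those three. Two bonds form: C1-C2 joins the methylene end of the chain to the carbon of methanol, and N4-H1 places the hydrogen from C1 on N4. C1-H1 breaks, and N4-N8 drops to a single bond. At the saddle point the reacting atoms C1, C2, N8, N4 and H1 form a ring of five atoms. In the product C1 bears two hydrogens, N4 bears one, and no atom carries a formal charge.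

Barriers from the separated molecules, in electronic energy, in the gas phase, on geometries optimised at B3LYP-D3(BJ)/def2-SVP. This step's barrier reads 41.0 kcal/mol at B3LYP-D3(BJ)/def2-SVP and 46.7 kcal/mol at ωB97M-V/def2-TZVP, a move by +5.7 kcal/mol. That move has a median of +2.3 kcal/mol in its class (44 steps computed alike) and runs from +0.8 kcal/mol to +4.4 kcal/mol in eight of ten: this step lies over the upper end of that span. What carries over to a next step computed alike is the barrier at B3LYP-D3(BJ)/def2-SVP plus the class's median, with an allowance of 2.1 kcal/mol, as an estimate of the barrier at ωB97M-V/def2-TZVP: in the class itself that held for eight of ten or more of the steps. This step's own two misses: 5.7 kcal/mol with nothing added, 3.4 kcal/mol with the median added (43.3 kcal/mol against 46.7 kcal/mol); the second is outside the allowance. The 44 steps counted include this step.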